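Which bonds change in `CO[C:8](=O)[C@@:3]1(C)[CH:6]=[CH:7][CH:4]=[CH:2]1>>CO[C:8](=O)[C@@H:6]1[C:3](C)=[CH:2][CH:4]=[CH:7]1`, and how high is the barrier of that step?

The bond to be made is C8-C6, and the bond to be broken is C8-C3. As drawn, from left to right, this step is a [1,5]-sigmatropic shift of an acyl group around a cyclopentadiene ring.

Let us take it slowly, starting from the reactant. It has a five-membered carbon ring, which runs C3, C6, C7, C4, C2 and back to C3. C3 is the one saturated ring carbon, and it carries two substituents: a methyl group and a methyl ester group attached through its carbonyl carbon, C8. That makes C3 a quaternary carbon, bonded to C2, C6, C8 and the methyl carbon. The two ring double bonds are C6-C7 and C4-C2, and the single bond C7-C4 joins them. Each of C2, C4, C6 and C7 bears one hydrogen.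

C3 and C6 are ring neighbours, so the ester group needs to pass only to the adjacent ring atom. The single bond between those two atoms stays single on both sides of the reaction. In the same step, C6-C7 drops to a single bond, C4-C2 drops to a single bond, C3-C2 rises to a double bond and C7-C4 rises to a double bond. The methoxy group stays on C8, and the methyl group stays on C3.

The product is again a cyclopentadiene, but its saturated ring carbon is now C6, bearing a hydrogen and the ester group, while C3 is now an alkene carbon bearing the methyl group.

Barriers from the reactant at its lowest located minimum, in electronic energy, in the gas phase, on geometries optimised at B3LYP-D3(BJ)/def2-SVP. 29.1 kcal/mol at M06-2X/def2-TZVP, 30.7 kcal/mol at ωB97M-V/def2-TZVP: this step's barrier moves by +1.6 kcal/mol between the two. In its class, 60 steps computed alike, the same change comes to +1.5 kcal/mol in the median and to between +1.1 kcal/mol and +1.9 kcal/mol in eight of ten: this step lies inside that span. Add the class's median to a barrier at M06-2X/def2-TZVP: in eight of ten or more of these steps the sum lay within 0.4 kcal/mol of the barrier at ωB97M-V/def2-TZVP; on a next step of the class allow for as much. This step's own sum, 30.6 kcal/mol, misses its barrier at ωB97M-V/def2-TZVP by 0.1 kcal/mol: within the allowance.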